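Look at the groups that sit on the reacting atoms in this step: `C[SiH:4](C)[C:2](c1ccc(Cl)cc1)=[O:8]>>C[SiH:4](C)[O:8][C:2]c1ccc(Cl)cc1`. The step drawn here, read from left to right, is a 1,2-shift of silicon from carbon to oxygen in an acylsilane.

Take the left side. What sits on silicon? Si4 carries two methyl groups and one hydrogen, and its fourth bond runs to C2. And what sits on C2? You see a carbonyl carbon, double-bonded to O8, with Si4 on one side and a benzene ring on the other. That ring holds a chlorine para to the ring carbon attached to C2, making it a para-chlorophenyl group.

Now read the right side, and ask what is new there. Si4-O8 forms, a new bond that places O8 between silicon and carbon. What is gone? Si4-C2 breaks: silicon passes from C2 to O8. C2-O8 drops to a single bond. How many neighbours does C2 have on this side? Count them and you find two: O8 and the ring carbon. C2 bears no hydrogen, and the drawing gives it two bonds in all. You are looking at a carbene carbon, and the product is a siloxycarbene.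

All energies are electronic energies in the gas phase; by reaction energy is meant the difference between the reactant and the product, each at its lowest located minimum; one set of geometries, optimised at B3LYP-D3(BJ)/def2-SVP, serves both levels. For this step the calculation gives a reaction energy of 28.1 kcal/mol at B3LYP/def2-SVP and of 30.3 kcal/mol at B3LYP-D3(BJ)/def2-SVP: a shift of +2.2 kcal/mol. Within the class, over 105 counted steps, the same change of level shifts the reaction energy by +1.8 kcal/mol in the median, by +0.9 kcal/mol to +2.8 kcal/mol in eight of ten; this step is among those counted and lies inside that span. As to a further step of the class, the class's rule gives that step's reaction energy at B3LYP-D3(BJ)/def2-SVP as the one at B3LYP/def2-SVP plus 1.8 kcal/mol, usually to within 1.0 kcal/mol (how far that span reaches from its median); such a margin covers the move from one level to the other and says nothing of the error left at the second. Applied to this step, the rule turns 28.1 kcal/mol into 29.9 kcal/mol (plus 1.8 kcal/mol); at B3LYP-D3(BJ)/def2-SVP the calculation gives 30.3 kcal/mol, 0.4 kcal/mol away, inside the margin.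

How often such an estimate holds was counted on some computed cases of the class; for further cases it may hold less often.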